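`COC(OC)[C:1]#[N+:5][N-:10][C:7](C)=[C:4](C)[CH3:2]`

The bonds to be made and broken are H2-C1, which forms, and H2-C2, which breaks, in the reaction `COC(OC)[C:1]#[N+:5][N-:10][C:7](C)=[C:4](C)[CH3:2]>>COC(OC)/[CH:1]=[N:5]/[N:10]=[C:7](/C)[C:4](C)=[CH2:2]`. As drawn, from left to right, this step is a [1,6] shift of hydrogen from a methyl group, cis to the dipole on the far carbon of the vinyl group, to the nitrile carbon of an N-vinyl nitrile imine, giving an azine. This shift is one of two rival steps of this nitrile imine, and this calculation does not show it to beat the other, ring closure to a 4H-pyrazole. In the reactant, the nitrile imine, C1 carries a dimethoxymethyl group and a triple bond to N5, and it has no hydrogen. N5 bears the formal positive charge and its neighbour N10 the formal negative charge. N10 is bonded to C7, which carries a methyl group and a double bond to C4. C4 carries a second methyl group and C2, the methyl carbon that holds H2 among its three hydrogens. H2 passes from C2 to C1, which then has one hydrogen beside the dimethoxymethyl group. C2 is left with two hydrogens as a methylene end. Along the chain between these two carbons, N5-C1 drops from a triple to a double bond, C7-N10 rises to a double bond, C4-C7 drops to a single bond, and C2-C4 rises to a double bond. The product, the azine, carries no formal charges. The structures are the gas-phase ones throughout, and a solvent model is laid on them in single-point calculations; the level is B3LYP-D3(BJ)/def2-SVP throughout, and the kind of energy is electronic; a barrier is counted from the reactant at its lowest located minimum. From the gas phase to a conductor-like polarizable continuum model of acetonitrile this step's barrier goes from 19.9 kcal/mol to 20.4 kcal/mol: a change of +0.5 kcal/mol. In the class as counted, 99 steps, this change of medium moves the barrier by -0.7 kcal/mol in the median; -1.1 kcal/mol to -0.3 kcal/mol covers eight of ten steps; this step is one of the counted; it lies above that span. When a further step of the class is taken up, take 0.7 kcal/mol off its barrier in the gas phase to estimate the one in the conductor-like model of acetonitrile; the margin that goes with the estimate is 0.4 kcal/mol, the farthest that the span runs from its median; the margin is as wide as the shift scatters in the class and says nothing of a model's accuracy; at 0.4 kcal/mol the margin is over half of the median's 0.7 kcal/mol: the rule says which way the barrier shifts rather than how far. This step's barrier by the rule is 19.9 kcal/mol less 0.7 kcal/mol, which is 19.2 kcal/mol, while the conductor-like model of acetonitrile gives 20.4 kcal/mol, and that leaves 1.2 kcal/mol, outside the margin; with nothing taken off the gap would be 0.5 kcal/mol: on this step the rule does worse than leaving the barrier as it is.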